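`N#CC[C:4](CC#N)([SiH3:6])[C:7]#[N:2]`

Let me look at what is drawn. C4 is a quaternary carbon. It carries two cyanomethyl groups, a silyl group with Si6, and a cyano group whose carbon is C7 and whose nitrogen is N2. So Si6 sits on C4, next to C7, and N2 stands two bonds away from C4. I write the step down: `N#CC[C:4](CC#N)([SiH3:6])[C:7]#[N:2]>>N#CC[C:4](CC#N)=[C:7]=[N:2][SiH3:6]`. As drawn, from left to right, this step is a 1,3 shift of silicon from carbon to nitrogen in alpha-silyl nitriles.

Now I read the bonds. Si6-N2 forms. Si6-C4 breaks. That makes one bond formed and one broken. On the right, C4-C7 is drawn double. C7-N2 is drawn double there too, and the left side has it triple. So C7 ends up between two double bonds. I commit to that reading and move on.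

What would one expect from these structures alone? The forecaster reasoned that silicon could widen its coordination sphere. It expected Si6 to stay partly bonded to C4 and N2 in one bridged transition state. The forecaster argued that such bridging should soften the climb. The forecaster thought that the triple bond would still have to be rehybridized. It expected that rehybridizing to keep a price on the barrier. It expected Si6-C4 to break and Si6-N2 to form in step, with neither leading. It pictured that transition state midway along the path. It expected no intermediate and no hidden second event. The path should run in one stage.

Time to take up the calculation. The level is B3LYP-D3(BJ)/def2-SVP in the gas phase, the energies are given in electronic energy and a barrier is counted from the minimum at the reactant end of the path, unless something else is named. The bond orders are of Wiberg's kind, in the IAO basis and the charges are IAO charges.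

Where does the transition state lie? 32% of the stretch of the path in which the bonds change lies before the transition state. There I look at Si6 and its two partners, C4 and N2. At 32% of the stretch of the path in which the bonds change, the electronic energy at B3LYP-D3(BJ)/def2-SVP in the gas phase is 50.4 kcal/mol above the minimum at the reactant end of the path, with Si6-N2 at 2.29 Å (bond order 0.21), Si6-C4 at 2.38 Å (0.24). The blind forecast that the transition state would be central holds: early or late is judged here by the bond orders: on average the two forming and breaking bonds have come 48% of their way at the transition state (early under 40%, late over 60%), which makes it central; the place on the way, in per cent of the stretch, is a second measure.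

Next the sequence. The blind forecast that the two bonds would change together along the path has the numbers leaning against it: the bond orders at the transition state put the breaking of Si6-C4 ahead of the forming of Si6-N2, though the lead is not large enough on every measure for a firm call.

I turn to the height of the climb. The calculation has a barrier of 48.5 kcal/mol at ωB97M-V/def2-TZVP//B3LYP-D3(BJ)/def2-SVP in the gas phase, in electronic energy, above the minimum at the reactant end of the path. Beside it stands a barrier of 50.4 kcal/mol at B3LYP-D3(BJ)/def2-SVP in the gas phase, in electronic energy, above the minimum at the reactant end of the path. The blind forecast of 32.0 kcal/mol for the barrier in electronic energy above the minimum at the reactant end of the path at B3LYP-D3(BJ)/def2-SVP in the gas phase proved 18.4 kcal/mol too low.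

As for the shape of the path, the blind forecast that the path would run in one stage holds: along the path the bonds change in one stage.

I look at Si6-N2 and Si6-C4 once more. At 98% of the stretch of the path in which the bonds change, the electronic energy at B3LYP-D3(BJ)/def2-SVP in the gas phase is 10.8 kcal/mol above the minimum at the reactant end of the path, with Si6-N2 at 1.81 Å (bond order 0.75), Si6-C4 at 3.38 Å (0.03). At 98% of that stretch the path is not yet at its end: the energy there lies 8.3 kcal/mol above the minimum at the product end of the path. The calculation finds a 2.5 kcal/mol reaction energy at B3LYP-D3(BJ)/def2-SVP in the gas phase, in electronic energy, between the minima at the two ends of the path.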